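How high is the barrier of this step, and what does that one number mean?

Start with what is drawn: `[CH3:9][OH:7].C[C:1](C)=[N:2]c1ccccc1Cl>>[CH2:9]=[O:7].C[CH:1](C)[NH:2]c1ccccc1Cl`. On the left, C9 carries O7 and three hydrogens, among them H9, and O7 carries H7. In the imine, C1 carries two methyl groups and is doubly bonded to N2. N2 carries a benzene ring with a chlorine on the ring carbon next to the one bonded to N2. Comparing the two sides, H9 moves from C9 to C1, and H7 moves from O7 to N2. H9-C9 and O7-H7 break, while H9-C1 and H7-N2 form. C9-O7 rises to a double bond, and C1-N2 drops to a single bond.

The step drawn here, read from left to right, is an uncatalysed transfer of two hydrogens from an alcohol to an imine.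

A forecaster looked at these structures with no calculation at hand. The forecaster reasoned that taking two hydrogens off the alcohol should cost more than adding two hydrogens across the carbon-nitrogen double bond would return. It argued that conjugation of N2 with the chloroaryl ring should stabilize the starting imine and reduce the gain on reduction, which is probably mistaken, as such conjugation tends to stabilize the product amine more. The forecaster concluded that the step should be uphill.

The forecaster thought that H9 would have to leave an unactivated carbon with no strong group to push it, a mistake in that C9 carries O7, whose lone pair helps push H9 off. It reasoned that the two methyl groups on C1 should hinder approach and lower the electrophilicity of that carbon. It concluded that an uncatalysed transfer of this kind should be slow.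

Now to the energies. The level is ωB97M-V/def2-TZVP//B3LYP-D3(BJ)/def2-SVP in the gas phase and the energies are given in electronic energy, unless something else is named; a barrier is counted from the separated molecules. The calculation gives a 31.1 kcal/mol barrier in electronic energy above the separated molecules at ωB97M-V/def2-TZVP//B3LYP-D3(BJ)/def2-SVP in the gas phase. Concerning the height of the climb, the blind forecast of 42.0 kcal/mol for the barrier in electronic energy above the separated molecules at ωB97M-V/def2-TZVP//B3LYP-D3(BJ)/def2-SVP in the gas phase lies 10.9 kcal/mol over the calculated value.

That same saddle point carries other numbers too. Keeping the structures of the saddle point and of the minima on both sides as B3LYP-D3(BJ)/def2-SVP gave them, the barrier in electronic energy above the separated molecules in the gas phase is 19.2 kcal/mol at B3LYP-D3(BJ)/def2-SVP, 31.5 kcal/mol at M06-2X/def2-TZVP, 29.1 kcal/mol at ωB97X-D/6-311+G(d,p), 29.6 kcal/mol at ωB97X-D/def2-TZVP and 31.1 kcal/mol at ωB97M-V/def2-TZVP.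

Now set each one beside the level that produced the geometries. Set against B3LYP-D3(BJ)/def2-SVP, M06-2X/def2-TZVP//B3LYP-D3(BJ)/def2-SVP raises the barrier, counted from the separated molecules, by 12.3 kcal/mol, both in electronic energy in the gas phase. Likewise, set against B3LYP-D3(BJ)/def2-SVP, ωB97X-D/6-311+G(d,p)//B3LYP-D3(BJ)/def2-SVP raises the barrier, counted from the separated molecules, by 9.9 kcal/mol, both in electronic energy in the gas phase. In the same way, set against B3LYP-D3(BJ)/def2-SVP, ωB97X-D/def2-TZVP//B3LYP-D3(BJ)/def2-SVP raises the barrier, counted from the separated molecules, by 10.4 kcal/mol, both in electronic energy in the gas phase.

Where does the step lead? The path ends with a reaction energy in electronic energy between the minima at the two ends of the path at ωB97M-V/def2-TZVP//B3LYP-D3(BJ)/def2-SVP in the gas phase that comes to 9.2 kcal/mol. The same path also has a reaction energy in electronic energy between the minima at the two ends of the path at B3LYP-D3(BJ)/def2-SVP in the gas phase that comes to 10.2 kcal/mol. The separate molecules show a reaction energy in electronic energy between the separate, relaxed molecules of the two sides at ωB97M-V/def2-TZVP//B3LYP-D3(BJ)/def2-SVP in the gas phase that comes to -0.8 kcal/mol. The blind forecast of 8.0 kcal/mol for the reaction energy in electronic energy between the separate, relaxed molecules of the two sides at ωB97M-V/def2-TZVP//B3LYP-D3(BJ)/def2-SVP in the gas phase lies 8.8 kcal/mol over the calculated value.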